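Which bonds are new and which are gone when the two molecules of this reaction combine, `C/[N+:5]([CH2-:9])=[CH:3]/C#N.NC(=O)[CH:4]=[CH2:1]>>C[N:5]1[CH2:9][CH2:1][C@@H:4](C(N)=O)[C@H:3]1C#N`?

The step drawn here, read from left to right, is a 1,3-dipolar cycloaddition of an azomethine ylide to an alkene.

The left side holds two molecules. In the first, `C/[N+:5]([CH2-:9])=[CH:3]/C#N`, the azomethine ylide, N5 carries a formal plus charge and a methyl group; C9 is a methylene end with a formal minus charge, and C3, the other end, carries a cyano group and one hydrogen. In the second, `NC(=O)[CH:4]=[CH2:1]`, the alkene, the double bond joins C4, which carries a carbamoyl group, to C1, a methylene end.

The right side holds one molecule, `C[N:5]1[CH2:9][CH2:1][C@@H:4](C(N)=O)[C@H:3]1C#N`, with a five-membered ring of one nitrogen and four carbons. Two bonds form: C3-C4 forms between the carbon with the cyano group and the carbon with the carbamoyl group, and C9-C1 forms between the two methylene ends. C4-C1 drops to a single bond. The double bond drawn from N5 to C3 on the left is drawn single on the right, and neither N5 nor C9 carries a formal charge there. The cyano group and the carbamoyl group now stand on neighbouring ring atoms. C3 and C4 are drawn as stereocentres with a defined configuration, and each holds one hydrogen.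

Each reaction energy is the difference between the separate, relaxed molecules of the two sides: what the product side has, less what the reactant side has; geometries, harmonic frequencies and energies are all computed at B3LYP-D3(BJ)/def2-SVP in the gas phase; the class is one in which two molecules become one; each species counts as an ideal gas at 1 atm, 298.15 K. In electronic energy the reaction energy is -58.0 kcal/mol, in free energy -38.2 kcal/mol: this step's correction comes to +19.8 kcal/mol. Two molecules end as one, so free motion has turned into vibration: the entropy term alone comes to +15.7 kcal/mol; beside the entropy term stands +4.1 kcal/mol of zero-point energy and thermal enthalpy. Over all 22,021 computed steps in which two molecules become one, whatever their class, none larger than 28 non-hydrogen atoms, the corrections centre on a median of +18.1 kcal/mol, with four in five between +16.1 kcal/mol and +19.7 kcal/mol; so a step of no known class is estimated by its electronic reaction energy plus 18.1 kcal/mol, with 2.0 kcal/mol as the margin. That margin comes from the classes counted, most of them cycloadditions, and does not hold for every class: many steps that join two molecules add only about 15 kcal/mol. The 449 steps counted for this class have their median correction at +18.7 kcal/mol, and four in five of the corrections lie between +17.6 kcal/mol and +19.7 kcal/mol; this step's own correction lies over that range. On a further step of the class the estimate of the reaction energy in free energy is its electronic reaction energy plus 18.7 kcal/mol, give or take 1.1 kcal/mol, that range's farthest reach from its median; such a margin covers the correction alone and says nothing of how accurate either reaction energy is. The coarser rule, worked on this step, gives -39.9 kcal/mol where the calculation has -38.2 kcal/mol: 1.7 kcal/mol apart, inside the coarser rule's margin of 2.0 kcal/mol. By the class's median, -58.0 kcal/mol plus 18.7 kcal/mol, the estimate for this step is -39.3 kcal/mol: a gap of 1.1 kcal/mol to the computed -38.2 kcal/mol, inside the class's margin of 1.1 kcal/mol; on this step the class's rule is the closer of the two; a step beyond the end of the class's range that lies nearer the median can still lie inside the class's margin, which is that range's longer side.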